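Look with me at the starting molecule, `N#C[c:3]1[c:10]([O:4][CH2:1][CH:9]=[CH2:8])cc[cH:5][cH:7]1`. What sits on the reacting atoms? C10 of the benzene ring carries the ether oxygen O4, and O4 carries an allyl chain made of C1, C9 and C8. The ring neighbour of C10 is C3, and C3 bears the cyano group. Now look at the product, `N#C[C@:3]1([CH2:8][CH:9]=[CH2:1])[C:10](=[O:4])C=C[CH:5]=[CH:7]1`. The allyl chain has left the oxygen and sits on C3, bound through its other end. So the bond C3-C8 forms and the bond O4-C1 breaks. Around them, C10-O4 rises to a double bond, C1-C9 rises to a double bond, and C9-C8 drops to a single bond. C3 now holds four carbon neighbours, the cyano group among them, and the six-membered carbon ring is drawn as a dienone.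

What does the saddle point look like? Six of the eight labelled atoms, namely C3, C10, O4, C1, C9 and C8, form a ring there, in a boat shape, while C5-C7 is a changing bond that lies outside that ring.

How high is the barrier, and how does the number depend on the level that is asked? You need a convention before any energy: what follows is electronic energy at B3LYP-D3(BJ)/def2-SVP in the gas phase wherever nothing else is named, with each barrier counted from the reactant at its lowest located minimum. For the reaction as a whole the optimised structures yield an 18.7 kcal/mol reaction energy in electronic energy between the separate, relaxed molecules of the two sides at B3LYP-D3(BJ)/def2-SVP in the gas phase.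

Which part belongs to the dispersion term? Here, at B3LYP-D3(BJ)/def2-SVP, in electronic energy, the D3(BJ) dispersion term lowers the barrier, counted from the reactant at its lowest located minimum, by 5.1 kcal/mol. Next in line by name is the same functional with another basis set: set against B3LYP-D3(BJ)/def2-SVP, B3LYP/6-31G(d)//B3LYP-D3(BJ)/def2-SVP raises the barrier, counted from the reactant at its lowest located minimum, by 3.3 kcal/mol, both in electronic energy in the gas phase (this shift includes the effect of dropping the dispersion correction). Then you turn to the next functional: set against B3LYP-D3(BJ)/def2-SVP, PBE0-D3(BJ)/def2-SVP//B3LYP-D3(BJ)/def2-SVP raises the barrier, counted from the reactant at its lowest located minimum, by 4.2 kcal/mol, both in electronic energy in the gas phase. After that comes the third functional with the same basis set: set against B3LYP-D3(BJ)/def2-SVP, ωB97X-D/def2-SVP//B3LYP-D3(BJ)/def2-SVP raises the barrier, counted from the reactant at its lowest located minimum, by 7.9 kcal/mol, both in electronic energy in the gas phase. With the other basis set, set against B3LYP-D3(BJ)/def2-SVP, ωB97X-D/def2-TZVP//B3LYP-D3(BJ)/def2-SVP raises the barrier, counted from the reactant at its lowest located minimum, by 6.2 kcal/mol, both in electronic energy in the gas phase. And the barriers themselves, side by side? For this one saddle point, keeping the structures of the saddle point and of the minima on both sides as B3LYP-D3(BJ)/def2-SVP gave them, the barrier in electronic energy above the reactant at its lowest located minimum in the gas phase is 38.8 kcal/mol at B3LYP-D3(BJ)/def2-SVP, 42.1 kcal/mol at B3LYP/6-31G(d), 43.9 kcal/mol at B3LYP/def2-SVP, 43.0 kcal/mol at PBE0-D3(BJ)/def2-SVP, 46.7 kcal/mol at ωB97X-D/def2-SVP and 44.9 kcal/mol at ωB97X-D/def2-TZVP.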